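In `CC(=O)/[CH:4]=[N+:9](/C)[CH2-:8]` an acetyl group sits on C4 and a methyl group on N9, which carries a positive formal charge, while C8 is a bare methylene end with a negative formal charge. In `FC(F)(F)[CH:6]=[CH2:2]` the trifluoromethyl group sits on C6, and C2 is a methylene end. The step as drawn is `CC(=O)/[CH:4]=[N+:9](/C)[CH2-:8].FC(F)(F)[CH:6]=[CH2:2]>>CC(=O)[C@H:4]1[N:9](C)[CH2:8][C@@H:6](C(F)(F)F)[CH2:2]1`. The step drawn here, read from left to right, is a 1,3-dipolar cycloaddition of an azomethine ylide to an alkene. Two bonds form, C4-C2 and C8-C6, and C2-C6 and C4-N9 each drop to a single bond. The product `CC(=O)[C@@H]1C[C@H](C(F)(F)F)CN1C` holds a five-membered ring with the acetyl group and the trifluoromethyl group on its carbons. The transition state of the calculation is exo, with the carbonyl of the acetyl group s-cis to the C4-N9 double bond.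

From these structures one would expect an easy addition. The forecaster reasoned that the trifluoromethyl group would make the alkene a good acceptor for the ylide. The acetyl group was thought to temper the reactivity of the ylide, and the barrier should be low but somewhat raised by that group. The forecaster reasoned that the step would be strongly exothermic because two pi systems would become two sigma bonds. The reaction energy should reflect two strong new carbon-carbon bonds and the loss of the zwitterionic ylide.

Numbers need a convention: unless something else is named, an energy here is an electronic energy at ωB97M-V/def2-TZVP on geometries from B3LYP-D3(BJ)/def2-SVP in the gas phase, and a barrier is counted from the separated molecules. The calculation arrives at a barrier of 1.9 kcal/mol in electronic energy above the separated molecules at ωB97M-V/def2-TZVP//B3LYP-D3(BJ)/def2-SVP in the gas phase. The blind forecast of 12.0 kcal/mol for the barrier in electronic energy above the separated molecules at ωB97M-V/def2-TZVP//B3LYP-D3(BJ)/def2-SVP in the gas phase lies 10.1 kcal/mol over the calculated value. The same saddle point also carries a barrier of 6.0 kcal/mol in electronic energy above the complex of the two partners at ωB97M-V/def2-TZVP//B3LYP-D3(BJ)/def2-SVP in the gas phase.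

The kinds of energy come next, starting from that bare electronic value. With the vibrational ground state included, the saddle point stands at a barrier of 3.1 kcal/mol in electronic energy with zero-point energy above the separated molecules at ωB97M-V/def2-TZVP//B3LYP-D3(BJ)/def2-SVP in the gas phase. Next in line comes a barrier of 2.7 kcal/mol in enthalpy above the separated molecules at ωB97M-V/def2-TZVP//B3LYP-D3(BJ)/def2-SVP in the gas phase. Going from electronic energy to enthalpy at B3LYP-D3(BJ)/def2-SVP in the gas phase moves the barrier, counted from the separated molecules, by 0.8 kcal/mol, which counts as about the same. The step to free energy is the following one. Going from electronic energy to free energy (harmonic, 1 atm) at B3LYP-D3(BJ)/def2-SVP in the gas phase raises the barrier, counted from the separated molecules, by 14.0 kcal/mol. The saddle point then carries a barrier of 15.9 kcal/mol in free energy (harmonic, 1 atm) above the separated molecules at ωB97M-V/def2-TZVP//B3LYP-D3(BJ)/def2-SVP in the gas phase. Treating the low modes separately gives a barrier of 16.8 kcal/mol in free energy (low modes after Grimme, 1 atm) above the separated molecules at ωB97M-V/def2-TZVP//B3LYP-D3(BJ)/def2-SVP in the gas phase.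

The standard state of a free energy names the concentration or pressure at which each species is taken to stand, and for dissolved molecules that is a fixed molar concentration in place of a fixed gas pressure. On that footing the harmonic treatment gives a barrier of 14.0 kcal/mol in free energy (harmonic, 1 M) above the separated molecules at ωB97M-V/def2-TZVP//B3LYP-D3(BJ)/def2-SVP in the gas phase. The low-mode treatment gives a barrier of 14.9 kcal/mol in free energy (low modes after Grimme, 1 M) above the separated molecules at ωB97M-V/def2-TZVP//B3LYP-D3(BJ)/def2-SVP in the gas phase.

The path leads on to the ring. The step ends with a reaction energy in electronic energy between the minima at the two ends of the path at ωB97M-V/def2-TZVP//B3LYP-D3(BJ)/def2-SVP in the gas phase that comes to -51.7 kcal/mol. The calculation also has a reaction energy in electronic energy between the minima at the two ends of the path at B3LYP-D3(BJ)/def2-SVP in the gas phase that comes to -43.5 kcal/mol. The step has a reaction energy in electronic energy between the separate, relaxed molecules of the two sides at ωB97M-V/def2-TZVP//B3LYP-D3(BJ)/def2-SVP in the gas phase that comes to -58.4 kcal/mol. As for the energy of the whole step, the blind forecast of -45.0 kcal/mol for the reaction energy in electronic energy between the separate, relaxed molecules of the two sides at ωB97M-V/def2-TZVP//B3LYP-D3(BJ)/def2-SVP in the gas phase lies 13.4 kcal/mol over the calculated value.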